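The reaction is `O=[C:7]=[CH:2]Br.C1C[CH:4]=[CH:6]O1>>O=[C:7]1[C@H:2](Br)[C@H:4]2CCO[C@@H:6]12`, and I start with what hangs on each labelled carbon. C2 carries a bromine and one hydrogen and is double-bonded to C7. C7 is the central carbon of the ketene: it has its oxygen on one side, C2 on the other, and no hydrogen. In the ring partner, C6 carries one hydrogen and the ring oxygen, while C4 carries one hydrogen and a ring methylene. C4 and C6 are joined by the one double bond of that ring. Both partners are neutral as drawn, and so is the product.

Now go through the two sides atom by atom. Every atom of both partners reappears in the product, and nothing leaves. In the product C7 is a ketone carbon, bonded to its oxygen, to C2 and to C6. C2 keeps its bromine and its hydrogen and has picked up a bond to C4. Which end goes to which end? The ketene's carbonyl carbon ends up on the oxygen-bearing ring carbon, C6, and the bromine-bearing carbon ends up on C4, next to the methylene. So C2-C4 forms and C7-C6 forms. In the same step C2-C7 drops to a single bond and C6-C4 drops to a single bond. The bromine stays on C2 and the ring oxygen stays on C6.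

What comes out is two rings sharing one bond: a four-membered ring that holds the ketone and carries the bromine, and a five-membered ring that holds the ether oxygen. C2, C4 and C6 are each drawn as stereocentres in the product. This step runs through one saddle point on the way from the complex of the two partners to that product.

Each number in a solvent rests on single points at the gas-phase geometries, in electronic energy at B3LYP-D3(BJ)/def2-SVP, and is set against the gas phase; the barrier is counted from the complex of the two partners; up to 0.5 kcal/mol counts as about the same. For this saddle point the calculation finds a barrier of 25.2 kcal/mol in the gas phase. With the conductor-like model, acetonitrile lowers the barrier by 6.5 kcal/mol; toluene lowers it by 3.3 kcal/mol. With SMD, acetonitrile lowers the barrier by 7.0 kcal/mol; toluene lowers it by 3.3 kcal/mol. For each solvent the two continuum models, the conductor-like one and SMD, give barriers within 0.5 kcal/mol of each other. The charges are IAO charges. The labelled atoms are the bromine-bearing carbon C2, the ketene's central carbon C7, the ring carbon C4 and the oxygen-bearing ring carbon C6: C2-C4 forms, C7-C6 forms, C2-C7 drops to a single bond and C6-C4 drops to a single bond. The labelled atoms bear 0.37 e less charge, whatever its sign, at the transition state than at the reactant end of the path. In every 100 steps computed alike whose labelled atoms bear over 0.10 e less charge, signs aside, at the transition state, acetonitrile in the conductor-like model lowers the barrier in 31, raises it in 34 and leaves it about the same in 35: this step belongs to the 31 with the lower barrier; in SMD acetonitrile lowers this step's barrier.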